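`C[S@@:3](=[O:4])[C:8]1(C=O)CCCCC[CH2:7]1`

H7-O4 to make, H7-C7 and C8-S3 to break, in `C[S@@:3](=[O:4])[C:8]1(C=O)CCCCC[CH2:7]1>>C[S:3][OH:4].O=C[C:8]1=[CH:7]CCCCC1`. The step drawn here, read from left to right, is a sulfoxide syn elimination. The reactant `C[S@@:3](=[O:4])[C:8]1(C=O)CCCCC[CH2:7]1` is built on a saturated seven-membered carbon ring. C8 is a quaternary ring carbon: its four bonds go to C7, to a ring methylene carbon, to the carbon of a formyl group and to S3. S3 is a stereocentre carrying a methyl group, the double-bonded O4 and C8. C7 is the ring methylene next to C8, and H7 is one of its two hydrogens. The reacting atoms therefore span the chain O4, S3, C8, C7, H7, and one molecule gives two. The sulfur fragment `C[S:3][OH:4]` is a sulfenic acid: O4 now bears the former H7 and is singly bonded to S3, which has lost its link to the ring. The ring fragment `O=C[C:8]1=[CH:7]CCCCC1` is a cycloheptene aldehyde: C7-C8 rises to a double bond, C8 now bears three bonding partners, and C7 bears one hydrogen. Counted from the reactant at its lowest located minimum: electronic energies, gas phase, geometries from B3LYP-D3(BJ)/def2-SVP throughout. From M06-2X/def2-TZVP to ωB97M-V/def2-TZVP this step's barrier goes from 31.5 kcal/mol to 32.7 kcal/mol: by +1.2 kcal/mol. In its class 121 steps are computed alike, median move +1.5 kcal/mol; eight of ten of those steps lie between +1.0 kcal/mol and +1.8 kcal/mol: this step lies inside that span. For a next step computed alike expect the barrier at ωB97M-V/def2-TZVP within 0.5 kcal/mol of its barrier at M06-2X/def2-TZVP plus the class's median: among the steps counted the allowance covered eight of ten or more. Left as it stands, this step's 31.5 kcal/mol at M06-2X/def2-TZVP lies 1.2 kcal/mol from its barrier at ωB97M-V/def2-TZVP; after the median is added the sum, 33.0 kcal/mol, stands 0.3 kcal/mol away, within the allowance. None of the 121 steps counted is this step.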